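`C[N+:5](=[CH2:2])[N-:6]C(=O)c1ccccc1.C[C:4]#[CH:8]>>C[N:5]1[CH2:2][C:4](C)=[CH:8][N:6]1C(=O)c1ccccc1`

`C[N+:5](=[CH2:2])[N-:6]C(=O)c1ccccc1.CS[C:4]#[CH:8]>>CS[C:4]1=[CH:8][N:6](C(=O)c2ccccc2)[N:5](C)[CH2:2]1`

Each of the two reactions drawn here, read from left to right, is a 1,3-dipolar cycloaddition of an azomethine imine to an alkyne.

The azomethine imine is the same in the methyl member and the methylthio member, and it joins the alkyne the same way round in each. It is a chain of three atoms. C2 is a methylene carbon, doubly bonded to N5. N5 carries a methyl group and the formal plus charge, and it is singly bonded to N6, which carries the formal minus charge and a benzoyl group. The alkyne is terminal, with one hydrogen on C8. Two new bonds form in the same step: C2-C4 and N6-C8. C2-N5 drops to a single bond, and C4-C8 goes from a triple bond to a double bond. No atom is lost, as everything in the two starting molecules ends up in the product.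

The one change from member to member is the group on C4: a methyl group in the methyl member, and a methylthio group, attached through its sulfur, in the methylthio member. C4 is an atom that gains a bond, so the changed group sits directly on a reacting atom. Each product is a five-membered ring with two neighbouring nitrogens. The double bond left in that ring lies between C4 and C8, with the benzoyl group still on N6 and the changed group still on C4.

For either member a barrier is the height above the separated molecules; each structure is the one optimised in the gas phase, with the solvent model added by a single-point calculation; the kind of energy and the level stay the same throughout: electronic energy, at B3LYP-D3(BJ)/def2-SVP; two barriers that lie 1.0 kcal/mol or less apart count as too close to call.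

In the gas phase one finds a barrier of 10.0 kcal/mol for the methyl member and of 4.9 kcal/mol for the methylthio member; the methylthio member's is the lower by 5.1 kcal/mol.

For the methyl member the barrier in a conductor-like polarizable continuum model of acetonitrile is 13.0 kcal/mol, for the methylthio member it is 8.5 kcal/mol, a gap of 4.5 kcal/mol with the methylthio member as the lower.

The change from the gas phase to the conductor-like model of acetonitrile moves the methyl member's barrier by +3.0 kcal/mol and the methylthio member's by +3.6 kcal/mol; the methylthio member's barrier less the methyl member's makes a gap of -5.1 kcal/mol before the change and of -4.5 kcal/mol after, a move of 0.6 kcal/mol.

Taking the counted pairs of the class together, 57 pairs of 70 reactions, a gap moves by 0.5 kcal/mol in the median where a barrier moves by 2.3 kcal/mol (sizes alone), and by 0.9 kcal/mol or less in eight pairs of ten; among the 42 pairs with a called gap in the gas phase the order is the same in the conductor-like model of acetonitrile for 36, the other way round for none and too close to call for 6; this pair is one of those counted.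

As for a further pair of this class, carry the gap over from the gas phase to the conductor-like model of acetonitrile unchanged and allow 0.9 kcal/mol, which covers eight cases of ten; the barriers themselves move at least twice as far: 2.3 kcal/mol in the median against 0.5 kcal/mol; these numbers leave aside how near the continuum model comes to the truth.

This pair's gap moves by 0.6 kcal/mol, within the allowance of 0.9 kcal/mol; and the order stands: the lower barrier is the methylthio member's in the gas phase and in the conductor-like model of acetonitrile.

How often such an estimate holds was counted on some computed cases of the class; for further cases it may hold less often.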